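In `CC(C)[N:6]=[N+:5]=[N-:3].NC(=O)[CH:7]=[CH2:8]>>CC(C)[N:6]1[N:5]=[N:3][CH2:8][C@H:7]1C(N)=O` the groups at the reacting atoms can be read straight from the drawing: an isopropyl group sits on N6 of the azide, and a primary amide group sits on C7 of the alkene. The step drawn here, read from left to right, is a 1,3-dipolar cycloaddition of an azide to an alkene.

The azide is a chain of three nitrogens, N6, N5 and N3, attached to the central carbon of the isopropyl group. That carbon carries two methyl groups and one hydrogen, and it is bonded to N6. As drawn, N6-N5 and N5-N3 are both double bonds, N5 carries a formal positive charge and N3 a formal negative charge. N3 is the open end of the chain and carries no substituent. In the alkene, C7 and C8 share the double bond. C7 carries one hydrogen and the amide carbon, and C8 is a methylene end with two hydrogens and no other group. The amide carbon holds a carbonyl oxygen and an unsubstituted amino group. The bonds within the amide group and the isopropyl group stay as drawn.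

Two bonds form, N6-C7 and N3-C8, so each end of the nitrogen chain is joined to one carbon of the alkene. N6-N5 drops to a single bond, and C7-C8 drops to a single bond. N5-N3 is drawn as a double bond on both sides of the arrow. The formal charges of the azide are gone in the drawn product, whose new ring holds three nitrogens and two carbons. In that ring N6 bears the isopropyl group, C7 bears the amide group and one hydrogen with a drawn configuration, and C8 is a methylene group bonded to N3.

B3LYP-D3(BJ)/def2-SVP, gas phase, for energies, geometries and harmonic frequencies alike; in this class two molecules meet at the saddle point, and both barriers count from the separated molecules. Zero-point energy is what a molecule's vibrations keep at absolute zero; a barrier takes in its change from starting point to saddle point. In electronic energy 10.6 kcal/mol, with zero-point energy 12.0 kcal/mol: this reaction's correction comes to +1.4 kcal/mol. 470 reactions of the class are counted: their median correction is +1.1 kcal/mol, and four of five run from +0.9 kcal/mol to +1.4 kcal/mol. Adding 1.1 kcal/mol to the electronic barrier of each of these reactions gave the one with zero-point energy to within 0.3 kcal/mol in at least four cases in five: the margin to keep. This reaction's own sum, 11.7 kcal/mol, misses the computed 12.0 kcal/mol by 0.3 kcal/mol: inside the margin.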